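The diene `[CH2:6]=[CH:3]/[CH:4]=[CH:9]/C1CC1` carries a cyclopropyl ring on C9, one end of its four-carbon chain, while the other end, C6, is a plain methylene. In the alkene `N#C/[CH:1]=[CH:2]\C#N` each of the two reacting carbons, C1 and C2, bears a cyano group, and the two groups stand on the same side of the double bond. In the product `N#C[C@@H:2]1[C@H:1](C#N)[CH2:6][CH:3]=[CH:4][C@@H:9]1C1CC1` C6-C1 and C9-C2 are new bonds and close a six-membered ring. C6-C3, C4-C9 and C1-C2 each drop to a single bond, and C3-C4 rises to a double bond. At the transition state the reacting atoms form a ring of six atoms, and its shape is endo.

The forecaster reasoned that the two cyano groups lower the accepting orbital of the alkene and so should reduce the barrier against that of a plain alkene. It thought that the cyclopropyl group would help a little as a donor but would also get in the way at the C9 end. The forecaster assumed that the diene would have to turn into its cisoid form, a cost that should be folded into the barrier. For the reaction energy, the forecaster argued that two pi bonds are traded for two sigma bonds and that the release should be a little tempered by the neighbouring substituents on the new ring.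

A word on convention comes before any value: energies are given in electronic energy at ωB97M-V/def2-TZVP//B3LYP-D3(BJ)/def2-SVP in the gas phase, unless something else is named, and a barrier is counted from the separated molecules. For this saddle point the calculation finds a barrier in electronic energy above the separated molecules at ωB97M-V/def2-TZVP//B3LYP-D3(BJ)/def2-SVP in the gas phase that comes to 14.7 kcal/mol. On the height of the step: the blind forecast of 15.0 kcal/mol for the barrier in electronic energy above the separated molecules at ωB97M-V/def2-TZVP//B3LYP-D3(BJ)/def2-SVP in the gas phase was 0.3 kcal/mol too high, which counts as a hit. The other side of the path is described by a -48.2 kcal/mol reaction energy in electronic energy between the separate, relaxed molecules of the two sides at ωB97M-V/def2-TZVP//B3LYP-D3(BJ)/def2-SVP in the gas phase. The blind forecast of -42.0 kcal/mol for the reaction energy in electronic energy between the separate, relaxed molecules of the two sides at ωB97M-V/def2-TZVP//B3LYP-D3(BJ)/def2-SVP in the gas phase was 6.2 kcal/mol too high.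

The same saddle point can be quoted from another starting point. The two partners form a complex on their way, and from there one obtains a barrier in electronic energy above the complex of the two partners at ωB97M-V/def2-TZVP//B3LYP-D3(BJ)/def2-SVP in the gas phase that comes to 18.0 kcal/mol. At the level of the geometry itself, counted from the complex of the two partners the barrier in electronic energy at B3LYP-D3(BJ)/def2-SVP in the gas phase is 4.7 kcal/mol higher than counted from the separated molecules. The depth of the complex is no sharp number here: in a double-zeta basis close partners borrow each other's basis functions, and that lowers both the complex and the transition state by a few kcal/mol against the separated molecules.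

The level of theory is the next thing to vary, with the geometries left untouched: with the saddle point and the minima on both sides kept as optimised at B3LYP-D3(BJ)/def2-SVP, the barrier in electronic energy above the separated molecules in the gas phase comes to 9.2 kcal/mol at B3LYP-D3(BJ)/def2-SVP, 8.3 kcal/mol at B3LYP-D3(BJ)/6-31G(d), 11.0 kcal/mol at M06-2X/6-31G(d), 12.7 kcal/mol at ωB97X-D/def2-SVP and 14.7 kcal/mol at ωB97M-V/def2-TZVP. Against the geometry's own level, going from B3LYP-D3(BJ)/def2-SVP to B3LYP-D3(BJ)/6-31G(d)//B3LYP-D3(BJ)/def2-SVP, in electronic energy in the gas phase, moves the barrier, counted from the separated molecules, by 0.9 kcal/mol, which counts as about the same. With another functional, going from B3LYP-D3(BJ)/def2-SVP to M06-2X/6-31G(d)//B3LYP-D3(BJ)/def2-SVP, in electronic energy in the gas phase, raises the barrier, counted from the separated molecules, by 1.7 kcal/mol. In the geometry's own basis set, going from B3LYP-D3(BJ)/def2-SVP to ωB97X-D/def2-SVP//B3LYP-D3(BJ)/def2-SVP, in electronic energy in the gas phase, raises the barrier, counted from the separated molecules, by 3.4 kcal/mol.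

The medium remains. For the one solvent, going from the gas phase to a conductor-like polarizable continuum model of toluene at B3LYP-D3(BJ)/def2-SVP, in electronic energy, moves the barrier, counted from the separated molecules, by 1.0 kcal/mol, which counts as about the same, and going from the gas phase to the SMD (solvation model based on density) continuum model of toluene at B3LYP-D3(BJ)/def2-SVP, in electronic energy, moves the barrier, counted from the separated molecules, by 0.4 kcal/mol, which counts as about the same. For acetonitrile, going from the gas phase to a conductor-like polarizable continuum model of acetonitrile at B3LYP-D3(BJ)/def2-SVP, in electronic energy, lowers the barrier, counted from the separated molecules, by 2.0 kcal/mol, and going from the gas phase to the SMD (solvation model based on density) continuum model of acetonitrile at B3LYP-D3(BJ)/def2-SVP, in electronic energy, lowers the barrier, counted from the separated molecules, by 1.4 kcal/mol.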